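`CO[C:1](=[CH2:9])[O:8][CH2:5]/[CH:6]=[CH:4]/C#N>>CO[C:1]([CH2:9][C@H:4](C#N)[CH:6]=[CH2:5])=[O:8]`

`CO[C:1](=[CH2:9])[O:8][CH2:5]/[CH:6]=[CH:4]/Cl>>CO[C:1]([CH2:9][C@H:4](Cl)[CH:6]=[CH2:5])=[O:8]`

Taken from left to right as drawn, the one reaction is a Claisen-type [3,3]-sigmatropic rearrangement of an allyl vinyl or allyl aryl ether, sulfide or amine and so is the other.

Six labelled atoms and the methoxy group on C1 are common to the cyano member and the chloro member. On the left-hand side of each reaction stands an open-chain ether: C1 is double-bonded to the methylene carbon C9 and single-bonded to O8, O8 is bonded to the methylene carbon C5, C5 is bonded to C6, and C6 is double-bonded to C4. On the right-hand side stands a methyl ester: C1 is the carbonyl carbon, O8 is the carbonyl oxygen, C9 links C1 to C4, and C6 and C5 make up a vinyl group on C4. The new bond C9-C4 forms, and O8-C5 breaks. C1-O8 rises to a double bond; C5-C6 rises to a double bond; C9-C1 drops to a single bond; C6-C4 drops to a single bond. The one group changed from one member to the other is the substituent on C4: a cyano group in the cyano member, a chlorine atom in the chloro member. On each side this group sits directly on an atom whose bonds change: on the left-hand side on the alkene carbon C4, on the right-hand side on the saturated carbon C4, bonded to C9 and C6.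

The four numbers rest on the structures optimised in the gas phase; only the medium changes; the reaction energies stay electronic and at B3LYP-D3(BJ)/def2-SVP; which member has the lower, that is the more negative, reaction energy is said only for differences above 1.0 kcal/mol; right-hand side less left-hand side, taken between the reactant and the product, each at its lowest located minimum: that is either member's reaction energy.

In the gas phase, -30.4 kcal/mol is computed as the reaction energy of the cyano member, -35.8 kcal/mol as that of the chloro member; the difference comes to 5.4 kcal/mol, and the lower value belongs to the chloro member.

In a conductor-like polarizable continuum model of toluene the cyano member shows a reaction energy of -30.7 kcal/mol, the chloro member one of -36.6 kcal/mol: a difference of 5.9 kcal/mol, and the chloro member lies lower.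

On paper, the chloro member's reaction forwards and the cyano member's backwards add up to an exchange, whose energy is the chloro member's reaction energy less the cyano member's.

The cyano member's reaction energy shifts by -0.3 kcal/mol between the gas phase and the conductor-like model of toluene; the chloro member's shifts by -0.8 kcal/mol; the difference between the two changes by 0.5 kcal/mol, from -5.4 kcal/mol to -5.9 kcal/mol.

From 1,515 reactions of this class 1,477 pairs were formed and counted: by size, reaction energies shift by 0.6 kcal/mol in the median and differences change by 0.3 kcal/mol; eight in ten differences change by no more than 0.6 kcal/mol; ranking is possible in the gas phase for 1,083 pairs: in the conductor-like model of toluene the ranking comes out the same in 1,015, opposite in none, too close to call in 68; this pair is part of that count.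

Given a further pair from this class, carry the difference in the gas phase over unchanged; eight times out of ten the difference in the conductor-like model of toluene lies within 0.6 kcal/mol of that; the lower member stays the lower in 1,015 of 1,083 pairs that can be ranked; single reaction energies are shifted at least twice as much, 0.6 kcal/mol against 0.3 kcal/mol in the median; the 0.6 kcal/mol reflects how the differences scatter, not how accurate the continuum model is.

This pair: a change of 0.5 kcal/mol in the difference, within the 0.6 kcal/mol that covers eight pairs in ten; in the gas phase as in the conductor-like model of toluene, the lower reaction energy belongs to the chloro member.

How often such an estimate holds was counted on some computed cases of the class; for further cases it may hold less often.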